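The bonds to be made and broken in `[CH2:2]=[N+:1]=[N-:7].CC(=O)N[C:6](C)=[CH2:4]>>CC(=O)N[C@:6]1(C)[N:7]=[N:1][CH2:2][CH2:4]1` carry these labels: C2-C4 and N7-C6 have to be made, C2-N1 drops to a single bond, C4-C6 drops to a single bond, and no bond is drawn as broken outright. As drawn, from left to right, this step is a 1,3-dipolar cycloaddition of a diazo compound to an alkene.

Two molecules stand on the reactant side. The first, `[CH2:2]=[N+:1]=[N-:7]`, is diazomethane. Its carbon, C2, is a methylene carbon double-bonded to the central nitrogen N1, which carries the formal positive charge; the terminal nitrogen N7 carries the formal negative charge. The second, `[CH2:4]=[C:6](C)NC(C)=O`, holds the alkene C4-C6. C4 is an unsubstituted methylene end and the partner of C2. C6 is the partner of N7, and both substituents of the alkene stand on it: a methyl group and the nitrogen of an acetamide group.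

One molecule stands on the product side, `CC(=O)N[C@@:6]1(C)[CH2:4][CH2:2][N:1]=[N:7]1`. Its five-membered ring runs from C6 through N7, N1, C2 and C4 and closes back on C6. The drawing of this molecule shows no formal charge on N1 or N7. C6 is a quaternary carbon and is drawn as a stereocentre with one configuration.

Everything here is at B3LYP-D3(BJ)/def2-SVP in the gas phase, the geometries and harmonic frequencies too; both reaction energies are differences between the separate, relaxed molecules of the two sides, product side less reactant side; throughout this class two molecules become one. This step's reaction energy: -33.7 kcal/mol in electronic energy, -28.3 kcal/mol with zero-point energy; the correction is +5.4 kcal/mol. Every vibration keeps some energy even at absolute zero, its zero-point energy; two molecules end as one, so free motion has turned into further vibrations, and the product side holds more zero-point energy. Leaving the class aside and counting all 22,029 computed steps in which two molecules become one, none larger than 28 non-hydrogen atoms, the middle one of the corrections is +4.5 kcal/mol; four in five stay between +3.4 kcal/mol and +5.6 kcal/mol; for a similar step of a class not counted here: add 4.5 kcal/mol to its electronic reaction energy; margin 1.1 kcal/mol. That count is mostly of cycloadditions, though, and a whole class of any kind can lie outside its margin. The 719 steps counted for this class have their median correction at +4.9 kcal/mol, and four in five of the corrections lie between +4.1 kcal/mol and +5.6 kcal/mol; the step told here stands inside that range. With the class known, add 4.9 kcal/mol to a further step's electronic reaction energy to get the one with zero-point energy, with a margin of 0.8 kcal/mol, that range's farthest reach from its median; neither margin says how accurate a reaction energy is at this level: each measures the spread of the correction. On this step the coarser rule gives -29.2 kcal/mol against -28.3 kcal/mol computed: 0.9 kcal/mol apart, inside the coarser rule's margin of 1.1 kcal/mol. The class's rule, worked likewise: -33.7 kcal/mol plus 4.9 kcal/mol gives -28.8 kcal/mol, 0.5 kcal/mol from the computed -28.3 kcal/mol, inside the class's margin of 0.8 kcal/mol; of the two the class's rule lands nearer. With the geometries unchanged, a better level, ωB97M-V/def2-TZVP, gives this step an electronic reaction energy of -40.8 kcal/mol.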